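The ring in which the bonds change at the saddle point holds six reacting atoms, and I read them off the reaction as drawn: `Br[c:6]1o[cH:2][cH:4][cH:3]1.CCC(=O)/[CH:9]=[CH:8]\C>>CCC(=O)[C@@H:9]1[C@H:2]2O[C@:6](Br)([CH:3]=[CH:4]2)[C@@H:8]1C`. The step drawn here, read from left to right, is a Diels-Alder reaction.

In the bromine-bearing ring, C2 and C6 are the two carbons next to the oxygen, and C6 carries the bromine. In the ketone, C8 carries the methyl group, C9 carries the propanoyl group, and a double bond joins the two. Two bonds form: C6-C8 and C2-C9. C8-C9 drops to a single bond, C3-C4 rises to a double bond, and C6-C3 and C4-C2 each drop to a single bond. In the product, the ring oxygen bridges C2 and C6.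

The saddle point is endo, with the ketone's carbonyl group s-cis to the reacting C8-C9 double bond. It was located at B3LYP-D3(BJ)/def2-SVP in the gas phase, as were the minima on both sides, and every other level here is a single point on those structures. Anyone quoting a barrier for this step faces plain questions. How far does the number differ from level to level? Which way does each change go? What does the reaction energy come to at each level?

The setting, unless another is named: electronic energy, B3LYP-D3(BJ)/def2-SVP, the gas phase, with a barrier measured from the separated molecules.

Take the other levels one at a time, starting with the one that keeps the same basis set. In electronic energy in the gas phase, the change from B3LYP-D3(BJ)/def2-SVP to B3LYP/def2-SVP//B3LYP-D3(BJ)/def2-SVP raises the barrier, counted from the separated molecules, by 11.3 kcal/mol. Next comes a change of basis set alone. In electronic energy in the gas phase, the change from B3LYP-D3(BJ)/def2-SVP to B3LYP-D3(BJ)/def2-TZVP//B3LYP-D3(BJ)/def2-SVP raises the barrier, counted from the separated molecules, by 3.8 kcal/mol. Two levels with other functionals and other basis sets remain. In electronic energy in the gas phase, the change from B3LYP-D3(BJ)/def2-SVP to M06-2X/6-31G(d)//B3LYP-D3(BJ)/def2-SVP moves the barrier, counted from the separated molecules, by 0.0 kcal/mol: the two values count as about the same. In electronic energy in the gas phase, the change from B3LYP-D3(BJ)/def2-SVP to PBE0-D3(BJ)/def2-TZVP//B3LYP-D3(BJ)/def2-SVP moves the barrier, counted from the separated molecules, by 0.2 kcal/mol: the two values count as about the same.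

What are the barriers themselves, level by level? One set of structures, the saddle point and the minima on both sides as optimised at B3LYP-D3(BJ)/def2-SVP, gives a barrier in electronic energy above the separated molecules in the gas phase of 14.9 kcal/mol at B3LYP-D3(BJ)/def2-SVP, 26.2 kcal/mol at B3LYP/def2-SVP, 18.7 kcal/mol at B3LYP-D3(BJ)/def2-TZVP, 14.9 kcal/mol at M06-2X/6-31G(d) and 14.7 kcal/mol at PBE0-D3(BJ)/def2-TZVP.

Now the reaction energies, from the two starting molecules to the product, in the same order. I start from a -11.1 kcal/mol reaction energy in electronic energy between the separate, relaxed molecules of the two sides at B3LYP-D3(BJ)/def2-SVP in the gas phase. Beside it stands a 0.2 kcal/mol reaction energy in electronic energy between the separate, relaxed molecules of the two sides at B3LYP/def2-SVP//B3LYP-D3(BJ)/def2-SVP in the gas phase. Next in line is a -6.7 kcal/mol reaction energy in electronic energy between the separate, relaxed molecules of the two sides at B3LYP-D3(BJ)/def2-TZVP//B3LYP-D3(BJ)/def2-SVP in the gas phase. Then comes a -18.2 kcal/mol reaction energy in electronic energy between the separate, relaxed molecules of the two sides at M06-2X/6-31G(d)//B3LYP-D3(BJ)/def2-SVP in the gas phase. The series closes with a -16.3 kcal/mol reaction energy in electronic energy between the separate, relaxed molecules of the two sides at PBE0-D3(BJ)/def2-TZVP//B3LYP-D3(BJ)/def2-SVP in the gas phase.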